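`C/[C:8](C1OCCO1)=[S+:7]\[O-:4].OC[C:3]#[CH:6]`

Look at the ring of five reacting atoms, with O4, S7 and C8 on one molecule and C3 and C6 on the other: `C/[C:8](C1OCCO1)=[S+:7]\[O-:4].OC[C:3]#[CH:6]>>C[C@@:8]1(C2OCCO2)[S:7][O:4][C:3](CO)=[CH:6]1`. As drawn, from left to right, this step is a 1,3-dipolar cycloaddition of a sulfine (a thiocarbonyl oxide) to an alkyne. This sulfine has two forms, and this step starts from the one with the larger group on carbon across from the oxygen; its barrier and reaction energy count from that form alone. Partner A is `C/[C:8](=[S+:7]\[O-:4])C1OCCO1`, which bears O4, S7 and C8, and partner B is `[CH:6]#[C:3]CO`, which bears C3 and C6.

What does the drawing demand of you? Two bonds form, C8-C6 and O4-C3, so a ring closes. C8-S7 drops to a single bond, and C6-C3 goes from triple to double. What sits around these atoms? C8 carries a methyl group and a dioxolane ring, C3 carries the hydroxymethyl group, and C6 carries only its hydrogen. That leaves you with some open questions. What do the new bonds look like at the saddle point, which partner gives electrons, and what does it cost to bend each partner into shape?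

Go to the saddle point, where the optimised structure has lengths of 2.06 Å for C8-C6 and 2.36 Å for O4-C3 at the transition state. Hold beside them a C8-C6 distance of 1.51 Å at the product end of the path and an O4-C3 distance of 1.36 Å.

By bond order is meant the Wiberg bond order in the IAO basis, by charge the IAO charge, at B3LYP-D3(BJ)/def2-SVP. Which of the two new bonds has come further? Here, the bond order of O4-C3 at the transition state, 0.23, is smaller than that of C8-C6, 0.43. Put as progress, C8-C6 has covered 43% of the way to its product bond order at the transition state, and O4-C3 has covered 22% of the way to its product bond order. Along the path O4-C3 lags behind C8-C6, and the path has a single stage. Where does this structure lie between the two ends? The two forming bonds have made 32% of their change in bond order on average at the transition state, and this is an early transition state.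

And the electrons? Partner B has given up 0.05 e of charge at the transition state, and partner A has taken up 0.05 e of charge at the transition state.

Now you can turn to energies. Here the level is ωB97M-V/def2-TZVP//B3LYP-D3(BJ)/def2-SVP in the gas phase, energies are told in free energy (harmonic, 1 M) and a barrier is measured from the complex of the two partners, save where something else is named. How high is the climb? The calculation gives a barrier that comes to 31.0 kcal/mol above the complex of the two partners, in free energy (harmonic, 1 M) at ωB97M-V/def2-TZVP//B3LYP-D3(BJ)/def2-SVP in the gas phase.

What does the bending cost, in electronic energy? The electronic distortion energy of partner A at B3LYP-D3(BJ)/def2-SVP in the gas phase, 19.5 kcal/mol, is larger than that of partner B, 9.1 kcal/mol. Set against the attraction between the partners, the 19.5 kcal/mol of electronic energy to distort partner A, the 9.1 kcal/mol of electronic energy to distort partner B and the electronic interaction energy of -23.3 kcal/mol between them add up to the barrier of 5.3 kcal/mol in electronic energy above the separated molecules at B3LYP-D3(BJ)/def2-SVP in the gas phase.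

Where does the step end? The path closes at `C[C@]1(C2OCCO2)C=C(CO)OS1`, with a reaction energy that comes to -39.5 kcal/mol between the minima at the two ends of the path, in free energy (harmonic, 1 M) at ωB97M-V/def2-TZVP//B3LYP-D3(BJ)/def2-SVP in the gas phase.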